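I read the drawing before anything else: `Fc1ccc([N:5]=[N+:4]=[N-:9])cc1.CCCC[C:7]#[CH:2]>>CCCC[c:7]1[n:5](-c2ccc(F)cc2)[n:4][n:9][cH:2]1`

The azide chain runs N5, N4, N9. N5 carries the para-fluorophenyl ring. N4 bears the formal plus and N9 the formal minus. On the other partner, C7 and C2 share a triple bond. C7 carries the butyl chain and C2 carries a hydrogen. Two bonds must form: N5-C7 and N9-C2. The product holds a ring of five atoms, with the aryl ring and the butyl chain on neighbouring ring atoms.

The step drawn here, read from left to right, is a 1,3-dipolar cycloaddition of an azide to an alkyne.

Now I ask how hard this should be. The forecaster reasoned that both partners were unactivated. It thought the butyl chain would offer no conjugation. It reasoned that the para-fluorophenyl ring would give no help. The transition state should have to pay for bending both linear partners toward a ring. Both new bonds should be only partly formed at that point. The forecaster concluded that no feature of either partner would ease that cost. Two pi bonds should give way to two new carbon-nitrogen sigma bonds. The forecaster expected the new ring to add stabilization. It expected a strongly exothermic step.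

Time for a number, and I fix the convention now: here the level is ωB97M-V/def2-TZVP//B3LYP-D3(BJ)/def2-SVP in the gas phase, energies are told in electronic energy and a barrier is measured from the separated molecules, save where something else is named.

For the climb, the calculation gives a barrier of 19.6 kcal/mol at ωB97M-V/def2-TZVP//B3LYP-D3(BJ)/def2-SVP in the gas phase, in electronic energy, above the separated molecules.

The blind forecast of 26.5 kcal/mol for the barrier in electronic energy above the separated molecules at ωB97M-V/def2-TZVP//B3LYP-D3(BJ)/def2-SVP in the gas phase was 6.9 kcal/mol too high.

I keep the same saddle point and change the kind of energy, one kind at a time. Zero-point energy comes next, and I write down a barrier of 20.1 kcal/mol at ωB97M-V/def2-TZVP//B3LYP-D3(BJ)/def2-SVP in the gas phase, in electronic energy with zero-point energy, above the separated molecules. Enthalpy brings a barrier of 19.9 kcal/mol at ωB97M-V/def2-TZVP//B3LYP-D3(BJ)/def2-SVP in the gas phase, in enthalpy, above the separated molecules. For the harmonic free energy I note a barrier of 32.1 kcal/mol at ωB97M-V/def2-TZVP//B3LYP-D3(BJ)/def2-SVP in the gas phase, in free energy (harmonic, 1 atm), above the separated molecules.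

Now the soft vibrations. Grimme's treatment gives each vibration an entropy between that of a harmonic oscillator and that of a free rotor, the softer the vibration the closer to the rotor, while zero-point energy and enthalpy stay harmonic. With that treatment I record a barrier of 33.5 kcal/mol at ωB97M-V/def2-TZVP//B3LYP-D3(BJ)/def2-SVP in the gas phase, in free energy (low modes after Grimme, 1 atm), above the separated molecules.

The standard state is my last change. The harmonic treatment now has a barrier of 30.2 kcal/mol at ωB97M-V/def2-TZVP//B3LYP-D3(BJ)/def2-SVP in the gas phase, in free energy (harmonic, 1 M), above the separated molecules. Grimme's treatment has a barrier of 31.6 kcal/mol at ωB97M-V/def2-TZVP//B3LYP-D3(BJ)/def2-SVP in the gas phase, in free energy (low modes after Grimme, 1 M), above the separated molecules.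

I turn to where the step leads.

The step shows a -71.8 kcal/mol reaction energy at ωB97M-V/def2-TZVP//B3LYP-D3(BJ)/def2-SVP in the gas phase, in electronic energy, between the separate, relaxed molecules of the two sides.

The blind forecast of -60.0 kcal/mol for the reaction energy in electronic energy between the separate, relaxed molecules of the two sides at ωB97M-V/def2-TZVP//B3LYP-D3(BJ)/def2-SVP in the gas phase was 11.8 kcal/mol too high.

The path has a -65.9 kcal/mol reaction energy at ωB97M-V/def2-TZVP//B3LYP-D3(BJ)/def2-SVP in the gas phase, in electronic energy, between the minima at the two ends of the path.

I also note a -63.8 kcal/mol reaction energy at B3LYP-D3(BJ)/def2-SVP in the gas phase, in electronic energy, between the minima at the two ends of the path.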